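`C=C[C:6]#[N+:8][O-:5].O=C1CC[CH:7]=[C:3]1Br`

Five atoms carry the whole change, and a sceptic starts by naming them: O5, N8 and C6 of `C=C[C:6]#[N+:8][O-:5]`, and C3 and C7 of `O=C1CC[CH:7]=[C:3]1Br`. At the saddle point these reacting atoms form a ring of five. What has to happen inside it can be read from the drawn structures. C6-C3 forms and O5-C7 forms. C6-N8 drops to a double bond, and C3-C7 drops to a single bond. C3 bears the bromine and sits next to the carbonyl carbon; C7 bears a hydrogen. C6 keeps its vinyl group throughout. The result is `C=C[C:6]1=[N:8][O:5][C@H:7]2CCC(=O)[C@@:3]12Br`, in which a new ring holding oxygen and nitrogen shares the C3-C7 edge with the carbocycle.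

So much for the drawing. What must be known before any barrier is quoted? The level, the medium, the kind of energy and the zero of the count. On that point, what follows is electronic energy at B3LYP-D3(BJ)/def2-SVP in the gas phase wherever nothing else is named, with each barrier counted from the separated molecules. The saddle point and the minima on both sides were optimised at B3LYP-D3(BJ)/def2-SVP; every other level enters as a single point on those geometries.

How high is the barrier, and how does the number depend on the level that is asked? Taking the levels by name, on the geometries optimised at B3LYP-D3(BJ)/def2-SVP, the saddle point's and those of the minima on both sides, the barrier in electronic energy above the separated molecules in the gas phase comes to 6.9 kcal/mol at B3LYP-D3(BJ)/def2-SVP, 10.5 kcal/mol at M06-2X/6-31G(d) and 11.0 kcal/mol at ωB97X-D/def2-SVP.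

What does the reaction give back once both bonds are closed? At the geometry's own level the calculation finds a -40.4 kcal/mol reaction energy in electronic energy between the separate, relaxed molecules of the two sides at B3LYP-D3(BJ)/def2-SVP in the gas phase. The second level yields a -48.6 kcal/mol reaction energy in electronic energy between the separate, relaxed molecules of the two sides at M06-2X/6-31G(d)//B3LYP-D3(BJ)/def2-SVP in the gas phase. The third has a -45.4 kcal/mol reaction energy in electronic energy between the separate, relaxed molecules of the two sides at ωB97X-D/def2-SVP//B3LYP-D3(BJ)/def2-SVP in the gas phase.

How large is each shift of the barrier against the geometry's own level? For the second level, going from B3LYP-D3(BJ)/def2-SVP to M06-2X/6-31G(d)//B3LYP-D3(BJ)/def2-SVP, in electronic energy in the gas phase, raises the barrier, counted from the separated molecules, by 3.5 kcal/mol. For the third, going from B3LYP-D3(BJ)/def2-SVP to ωB97X-D/def2-SVP//B3LYP-D3(BJ)/def2-SVP, in electronic energy in the gas phase, raises the barrier, counted from the separated molecules, by 4.0 kcal/mol.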